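How high is the barrier of the step `CC1(C)C[C@H:2]2[C:7](=O)[O:6][C@@H:8]1[CH:3]=[CH:5]2>>O=[C:7]=[O:6].CC1(C)C[CH:2]=[CH:5][CH:3]=[CH:8]1`, and how far does that number differ from one level of theory to the next?

Two bonds have to break, C2-C7 and C8-O6, and the right side of the drawing shows no new bond between atoms that were apart. On the left, C2 and C8 are the two bridgehead carbons of a six-membered carbon ring. The carbonyl carbon C7 and the ring oxygen O6 span them as a two-atom bridge. The carbon with the two methyl groups and a methylene group complete the ring between C8 and C2, and C3 and C5 carry the one double bond of the ring. In the same step, C5-C3 drops to a single bond, while C2-C5 and C3-C8 each rise to a double bond. O6-C7 also rises to a double bond, and the bridge leaves as carbon dioxide. The six-membered ring remains with two double bonds.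

The step drawn here, read from left to right, is a retro-Diels-Alder loss of carbon dioxide from the bicyclic adduct of a 2-pyrone and an alkene.

The saddle point and the minima on both sides were optimised at B3LYP-D3(BJ)/def2-SVP; each other level is a single point on those geometries. What does a change of level do to the barrier of this one saddle point, and what does it do to the energy between the two sides? The level is B3LYP-D3(BJ)/def2-SVP in the gas phase and the energies are given in electronic energy, unless something else is named; a barrier is counted from the reactant at its lowest located minimum.

Three other levels stand beside the geometry's own. The first of them has another functional and another basis set: from B3LYP-D3(BJ)/def2-SVP to M06-2X/6-311+G(d,p)//B3LYP-D3(BJ)/def2-SVP the barrier, counted from the reactant at its lowest located minimum, rises by 6.9 kcal/mol; both barriers are in electronic energy in the gas phase. The next has a third functional and keeps the basis set of the geometry's own level: from B3LYP-D3(BJ)/def2-SVP to PBE0-D3(BJ)/def2-SVP//B3LYP-D3(BJ)/def2-SVP the barrier, counted from the reactant at its lowest located minimum, rises by 5.5 kcal/mol; both barriers are in electronic energy in the gas phase. The last keeps that third functional and takes up a new basis set: from B3LYP-D3(BJ)/def2-SVP to PBE0-D3(BJ)/def2-TZVP//B3LYP-D3(BJ)/def2-SVP the barrier, counted from the reactant at its lowest located minimum, rises by 3.7 kcal/mol; both barriers are in electronic energy in the gas phase.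

What, then, are the barriers themselves? The step starts from a barrier of 32.1 kcal/mol in electronic energy above the reactant at its lowest located minimum at B3LYP-D3(BJ)/def2-SVP in the gas phase. Next in line comes a barrier of 39.0 kcal/mol in electronic energy above the reactant at its lowest located minimum at M06-2X/6-311+G(d,p)//B3LYP-D3(BJ)/def2-SVP in the gas phase. Then the calculation has a barrier of 37.6 kcal/mol in electronic energy above the reactant at its lowest located minimum at PBE0-D3(BJ)/def2-SVP//B3LYP-D3(BJ)/def2-SVP in the gas phase. The last single point yields a barrier of 35.8 kcal/mol in electronic energy above the reactant at its lowest located minimum at PBE0-D3(BJ)/def2-TZVP//B3LYP-D3(BJ)/def2-SVP in the gas phase.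

Now the two sides of the step, `CC1(C)C[C@@H]2C=C[C@H]1OC2=O` on the left and `O=C=O` with `CC1(C)C=CC=CC1` on the right. The computed balance comes to a reaction energy of -3.0 kcal/mol in electronic energy between the separate, relaxed molecules of the two sides at B3LYP-D3(BJ)/def2-SVP in the gas phase. Beside it stands a reaction energy of -2.0 kcal/mol in electronic energy between the separate, relaxed molecules of the two sides at M06-2X/6-311+G(d,p)//B3LYP-D3(BJ)/def2-SVP in the gas phase. Then comes a reaction energy of 4.3 kcal/mol in electronic energy between the separate, relaxed molecules of the two sides at PBE0-D3(BJ)/def2-SVP//B3LYP-D3(BJ)/def2-SVP in the gas phase. The series closes with a reaction energy of -0.4 kcal/mol in electronic energy between the separate, relaxed molecules of the two sides at PBE0-D3(BJ)/def2-TZVP//B3LYP-D3(BJ)/def2-SVP in the gas phase.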